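In `CC(=O)OC[C:10]1=[CH:2][CH2:6][CH2:3][CH:7]=[C:1]1C`, a six-membered ring, the methylene carbons C6 and C3 are bonded to each other; C6 carries the named H6 and C3 the named H3. Their other ring neighbours are the alkene carbons C2 and C7, each with one hydrogen. C2 is double-bonded to C10, which bears an acetoxymethyl group, and C7 is double-bonded to C1, which bears a methyl group; the single bond C1-C10 joins these two substituted carbons. The second molecule, `[CH:8]#[CH:5]`, is ethyne, with one hydrogen on each of C8 and C5 and no substituent. The reaction as drawn is `CC(=O)OC[C:10]1=[CH:2][CH2:6][CH2:3][CH:7]=[C:1]1C.[CH:8]#[CH:5]>>CC(=O)OC[c:10]1[cH:2][cH:6][cH:3][cH:7][c:1]1C.[CH2:8]=[CH2:5]`. The step drawn here, read from left to right, is a transfer of two hydrogens from a cyclohexadiene to an alkyne, drawn as one step. The C6-H6 and C3-H3 bonds break, H6 forms a new bond to C8, and H3 forms a new bond to C5. The ring of `CC(=O)OC[c:10]1[cH:2][cH:6][cH:3][cH:7][c:1]1C` is a benzene ring, in which C6 and C3 each bear one hydrogen. The other product, `[CH2:8]=[CH2:5]`, is ethene, with a double bond C8-C5 and two hydrogens on each of these carbons. Gas phase, electronic energies, barriers from the separated molecules; the geometries come from B3LYP-D3(BJ)/def2-SVP. At M06-2X/def2-TZVP this step's barrier is 33.4 kcal/mol, at ωB97M-V/def2-TZVP 34.0 kcal/mol: a move by +0.6 kcal/mol. The median move among 46 steps of its class computed alike is 0.0 kcal/mol; eight of ten of those steps lie between -0.4 kcal/mol and +0.6 kcal/mol: this step lies at the upper edge of that span. The class's median move is small, 0.0 kcal/mol, so it is the allowance that counts; for a next step computed alike expect the barrier at ωB97M-V/def2-TZVP within 0.6 kcal/mol of its barrier at M06-2X/def2-TZVP plus the class's median: eight of ten or more of the counted steps lay inside. Taken as it is, this step's barrier at M06-2X/def2-TZVP misses the one at ωB97M-V/def2-TZVP by 0.6 kcal/mol; the sum with the median, 33.4 kcal/mol, is 0.6 kcal/mol off, within the allowance. This step is itself among the 46 steps counted.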